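Two bonds have to be made and one broken in `C[C:2][Cl:5].C[SiH:1](C)c1cccc(Cl)c1>>C[C@@H:2]([Cl:5])[Si:1](C)(C)c1cccc(Cl)c1`: C2-Si1 and C2-H1 form, and Si1-H1 breaks. The step drawn here, read from left to right, is an insertion of a singlet carbene into the Si-H bond of a hydrosilane. The left side holds two molecules. The carbene is a two-carbon species whose reacting atom C2 carries a methyl group and the chlorine atom Cl5; these are its only two bonds as drawn, and it bears no hydrogen. The hydrosilane is a dimethylsilane: its silicon atom Si1 carries two methyl groups, a benzene ring and H1, the one hydrogen on silicon. That ring bears a chlorine atom of its own, meta to Si1. The right side holds one molecule, in which the carbene carbon and the silicon atom are joined directly. The new bonds both end at C2, which in the product has four bonds: to its methyl group, to Cl5, to Si1 and to the former H1. Those four neighbours are all different, and C2 is a stereocentre, drawn with one defined configuration. Silicon in the product is bonded to four carbon atoms and to no hydrogen. Both reaction energies are differences between the separate, relaxed molecules of the two sides, product side less reactant side; geometries, harmonic frequencies and energies are all computed at B3LYP-D3(BJ)/def2-SVP in the gas phase; throughout this class two molecules become one. The correction of this step is +5.6 kcal/mol: its reaction energy is -95.5 kcal/mol in electronic energy and -89.9 kcal/mol with zero-point energy. Zero-point energy is what vibrations hold even at absolute zero; where two molecules join, part of their translation and rotation turns into new vibrations, which add to the product side's zero-point energy. For the 22,029 computed steps of whatever class in which two molecules become one, the largest with 28 non-hydrogen atoms, around a median of +4.5 kcal/mol, four in five of the corrections lie from +3.4 kcal/mol to +5.6 kcal/mol; a step of an unknown class can go by this: add 4.5 kcal/mol to its electronic reaction energy, give or take 1.1 kcal/mol. That count is mostly of cycloadditions, though, and a whole class of any kind can lie outside its margin. In this one class 39 steps are counted: median correction +5.0 kcal/mol, four fifths of them between +4.4 kcal/mol and +5.6 kcal/mol; the step told here stands at the upper end of that range. For a further step of the class: add 5.0 kcal/mol to its electronic reaction energy to obtain the one with zero-point energy; margin 0.6 kcal/mol, that range's farthest reach from its median; neither margin says how accurate a reaction energy is at this level: each measures the spread of the correction. Here the rule by the count of molecules yields -91.0 kcal/mol and the calculation -89.9 kcal/mol: a gap of 1.1 kcal/mol, inside that rule's margin of 1.1 kcal/mol. Worked with the class's median, -95.5 kcal/mol plus 5.0 kcal/mol comes to -90.5 kcal/mol, 0.6 kcal/mol from the computed -89.9 kcal/mol, inside the class's margin of 0.6 kcal/mol; of the two the class's rule lands nearer.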